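On seeing `C1C[N:3]([CH2:6]CC=1c1c2c([nH]c1)ccc(c2)C(OC)=O)C.c1cc2c(cc1)C([N:4]([O:9])C2=O)=O>>c1(C2C[CH:6][N:3](C)CC=2)c2c([nH]c1)ccc(c2)C(OC)=O.[OH:9][N:4]1C(=O)c2ccccc2C1=O` the forecaster reasoned that C6 was a ring methylene beside N3 and was not the allylic position. This is a hydrogen atom transfer to the phthalimide N-oxyl radical. The forecaster saw the structures, the changing bonds, the method and what was asked, and no number. A sceptic wants three things settled: how high does the barrier lie, how long is C6-H6 at the saddle point, and how long is H6-O9 there?

The forecaster reasoned that the new radical at C6 would gain no allyl delocalisation. It expected the lone pair of N3 to stabilise that radical when aligned with the breaking bond. C6-H6 should be weakened by this interaction. The forecaster judged it slightly stronger than the H6-O9 bond in the product.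

What else should bear on the barrier? The forecaster argued that the electrophilic oxyl and the electron-rich amine would make a favourable polar match. Partial charge should move from the amine side towards the imide at the transition state, and that should lower the barrier relative to a simple hydrocarbon. Against this, the forecaster reasoned that the partners would bind each other in the gas phase. That binding might come from contact with the indole or between the amine and the imide. Some of it should be lost at the linear transfer geometry. The forecaster assumed a real intrinsic barrier for transfers between carbon and oxyl oxygen. It weighed these effects and guessed one figure for the electronic barrier.

For the transition state the forecaster pictured a carbon-oxygen axis close to linear through H6. C6-H6 should be stretched there. It reasoned that H6-O9 would be the shorter of the two distances, since oxygen should be the smaller partner.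

Now the numbers have to speak. Barriers count from the two partners' complex, in gas-phase electronic energy. Both geometries and energies were computed with OrbMol v2, which is a neural network potential. The potential mimics ωB97M-V with def2-TZVPD. Every electronic energy carries a correction from a small network trained on similar steps at the potential's target DFT level.

How high is the barrier? The calculation gives a 16.3 kcal/mol barrier. The blind guess of 9.0 kcal/mol for the barrier was 7.3 kcal/mol too low. And the balance of the step? Next comes an energy of reaction of 5.4 kcal/mol from start to end of the path, with the products together as one complex. The start is one located arrangement of the partners, in one conformer, which need not be the lowest.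

What do the bonds around the transferred atom look like? Beside C6, the three structures show N3-C6 measuring 1.45 Å at the path's reactant end, N3-C6 measuring 1.40 Å in the transition state and N3-C6 measuring 1.38 Å in the path's last minimum. Beside O9, they show N4-O9 at 1.25 Å at the reactant end of the path, N4-O9 measuring 1.32 Å in the transition state and N4-O9 measuring 1.36 Å at the end of the path.

Which lengths answer for the bond that breaks? In the reactant the optimised structure shows a C6-H6 distance of 1.10 Å at the reactant end, and the saddle point has C6-H6 at 1.26 Å at the saddle point. The forecast of 1.29 Å for C6-H6 was 0.03 Å too long.

That leaves the new bond. The product shows an H6-O9 distance of 1.00 Å at the path's end. The saddle point shows H6-O9 at 1.34 Å at the saddle point; the guess of 1.23 Å for H6-O9 lay 0.11 Å too short. The guess that H6-O9 would be shorter than C6-H6 there did not hold. Electronic energies hold no zero-point energy, while a hydrogen moves in this step.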